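On seeing `C[CH:1]1[CH2:3][C:4](=O)[CH:8]1N`, the forecaster thought of a four-membered ring that would split into two pieces in one event. The drawn structures say which pieces. C8-C4 breaks and C1-C3 breaks, and the ring gives `C/[CH:1]=[CH:8]\N` and `O=[C:4]=[CH2:3]`. C8 bears the amino group and is joined to the carbonyl carbon C4. C1 bears the methyl group and is joined to the methylene carbon C3.

Which of the two ring bonds would carry the work? The forecaster reasoned that the nitrogen lone pair could feed into C8 as C8-C4 stretched. It reasoned that the carbonyl oxygen could take up the electron density left on C4, so that this bond should run ahead. To the forecaster the methyl group on C1 would offer only weak support, so C1-C3 was expected to lag. The forecaster therefore expected C8-C4 to be largely broken at the saddle point, and it expected C1-C3 to be stretched but still bonding.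

How high would the climb be? The forecaster argued that breaking two carbon-carbon single bonds against a limited return in pi bonding should be costly. It thought that the amino group would ease this by stabilizing the charge separation.

Where on the path would the saddle point lie? The forecaster pictured one bond almost gone and the other only starting, so it expected a position midway along the coordinate.

Now the geometry from the calculation. The ring starts with C8-C4 measuring 1.54 Å at the reactant end of the path and C1-C3 measuring 1.56 Å. The four reacting atoms form a ring at the saddle point, and the calculation gives lengths of 1.69 Å for C8-C4 and 2.48 Å for C1-C3 at the transition state.

How do the bond orders divide between the two bonds? Here by bond order is meant the Wiberg bond order in the IAO basis, by charge the IAO charge, at B3LYP-D3(BJ)/def2-SVP. The calculation gives C8-C4 with a bond order of 0.68 at the transition state and C1-C3 with a bond order of 0.34. As for the sequence, along the path C8-C4 lags behind C1-C3. In terms of progress, C8-C4 has covered 27% of the way to its product bond order at the transition state, while C1-C3 has covered 66% of the way to its product bond order. For the pair, on average the two breaking bonds stand at 47% of their change in bond order. The calculation also finds that the path has a single stage.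

What of the energy? By convention, barriers are counted from the minimum at the reactant end of the path; unless something else is named they are given in electronic energy, in the gas phase, at ωB97M-V/def2-TZVP//B3LYP-D3(BJ)/def2-SVP. The calculation gives a barrier of 48.5 kcal/mol in electronic energy above the minimum at the reactant end of the path at ωB97M-V/def2-TZVP//B3LYP-D3(BJ)/def2-SVP in the gas phase. For the step as a whole it gives a reaction energy of 18.7 kcal/mol in electronic energy between the minima at the two ends of the path at ωB97M-V/def2-TZVP//B3LYP-D3(BJ)/def2-SVP in the gas phase.

The guesses can now be taken one by one. On the bond next to the amino group: the blind forecast of 2.45 Å for C8-C4 at the transition state came out 0.76 Å too long. On the bond next to the methyl group: the forecast of 1.90 Å for C1-C3 came out 0.58 Å too short. On the energy: the blind forecast of 42.0 kcal/mol for the barrier in electronic energy above the minimum at the reactant end of the path at ωB97M-V/def2-TZVP//B3LYP-D3(BJ)/def2-SVP in the gas phase came out 6.5 kcal/mol too low. On the place of the saddle point: the blind forecast that the transition state would be central holds: the transition state is central.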